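In `C/[N:7]=[CH:2]/[C:3](C(F)F)=[N+:4]=[N-:6]>>C[n:7]1[cH:2][c:3](C(F)F)[n:4][n:6]1`, a methyl group sits on N7, one hydrogen on C2 and a difluoromethyl group on C3, while N6, the end atom of the chain, is bonded to N4 alone. The step drawn here, read from left to right, is a ring closure of an alpha-diazoimine to a 1,2,3-triazole. On the left stands an open chain: N7 is joined to C2 by a double bond, C2 is joined to C3 by a single bond, and C3 leads through N4 to N6, with a formal plus charge on N4 and a formal minus charge on N6. On the right stands a neutral ring of five atoms: N7, C2, C3, N4 and N6. The new bond is N7-N6, which closes the ring, and no pair of bonded atoms comes apart. N7 now carries three partners: the methyl carbon, C2 and N6. Written with localised double bonds, N7-C2 and C3-N4 drop to single bonds and C2-C3 rises to a double bond. Each reaction energy is taken between the minima at the two ends of the path; one set of geometries, optimised at B3LYP-D3(BJ)/def2-SVP, serves both levels; the energies are electronic, in the gas phase. This step's reaction energy reads -23.6 kcal/mol at B3LYP/def2-SVP and -24.0 kcal/mol at B3LYP-D3(BJ)/def2-SVP; that is a shift of -0.4 kcal/mol. Within the class, over 38 counted steps, the same change of level shifts the reaction energy by -0.9 kcal/mol in the median, by -1.2 kcal/mol to -0.9 kcal/mol in eight of ten; this step, one of those counted, lies over that span. As to a further step of the class, the estimate of the reaction energy at B3LYP-D3(BJ)/def2-SVP is the value at B3LYP/def2-SVP less 0.9 kcal/mol, with a margin of 0.3 kcal/mol, that span's farthest reach from its median; the margin tells how well the one level can stand in for the other in this class, not how accurate either is. This step by the rule: -23.6 kcal/mol less 0.9 kcal/mol comes to -24.5 kcal/mol, against -24.0 kcal/mol at B3LYP-D3(BJ)/def2-SVP, 0.5 kcal/mol away, outside the margin.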